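`C[N+:1](=[CH2:3])[C-:10](CC#N)[CH:4]=[C:6](C)[CH3:8]`

Student: What happens along the path when a hydrogen moves from a methyl group to the methylene end of this ylide, and how high is the barrier?

Tutor: Let us take it slowly and start with what the drawing shows. N1 carries a methyl group and is double-bonded to C3, a methylene carbon. N1 also bears the plus sign. Its other neighbour is C10, which bears the minus sign. C10 holds a cyanomethyl group and is bonded to C4, one carbon of a vinyl group. C6, the other carbon of that vinyl group, carries two methyl groups. One of these is C8, and H8 is one of its hydrogens. The step, written with labels on the reacting atoms, is `C[N+:1](=[CH2:3])[C-:10](CC#N)[CH:4]=[C:6](C)[CH3:8]>>C[N:1]([CH3:3])/[C:10](CC#N)=[CH:4]\[C:6](C)=[CH2:8]`.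

As drawn, from left to right, this step is a [1,6] shift of hydrogen from a methyl group, cis to the dipole on the far carbon of the vinyl group, to the methylene end of a vinyl azomethine ylide, giving an N-methyl-1-aminodiene.

Now compare the two sides atom by atom. H8 sits on C8 on the left and on C3 on the right, so H8-C8 breaks and H8-C3 forms. Count the chain from C8 through C6, C4, C10 and N1 to C3, and you reach six atoms. The drawn double bonds change places as well: C8-C6 rises to a double bond, C4-C10 rises to a double bond, C6-C4 drops to a single bond, and N1-C3 drops to a single bond. On the right, the plus and minus signs are gone, N1 carries two methyl groups, and the cyanomethyl group is still on C10.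

To follow H8 along the path, we need two conventions. By bond order is meant the Wiberg bond order in the IAO basis, by charge the IAO charge. For the energies, what follows is electronic energy at B3LYP-D3(BJ)/def2-SVP in the gas phase, with each barrier counted from the minimum at the reactant end of the path, wherever nothing else is named.

Watch H8 between C8 and C3. 26% into the stretch of the path in which the bonds change, the electronic energy at B3LYP-D3(BJ)/def2-SVP in the gas phase stands at 2.6 kcal/mol above the minimum at the reactant end of the path; H8-C3 is 1.74 Å long (bond order 0.17), H8-C8 is 1.16 Å long (0.77).

Where does the transition state lie? The transition state lies at 44% of the stretch of the path in which the bonds change.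

How high does it stand? The calculation finds a barrier of 3.9 kcal/mol at B3LYP-D3(BJ)/def2-SVP in the gas phase, in electronic energy, above the minimum at the reactant end of the path, beside a barrier of 6.8 kcal/mol at ωB97M-V/def2-TZVP//B3LYP-D3(BJ)/def2-SVP in the gas phase, in electronic energy, above the minimum at the reactant end of the path.

How far have the two bonds to H8 changed at that saddle point? At the transition state the two forming and breaking bonds stand, on average, at 36% of their change in bond order; under 40% counts as early and over 60% as late, so it is early; the per cent of the stretch measures something else, the place on the way.

Now look again at H8-C3 and H8-C8. 52% into the stretch of the path in which the bonds change, the electronic energy at B3LYP-D3(BJ)/def2-SVP in the gas phase stands at 2.5 kcal/mol above the minimum at the reactant end of the path; H8-C3 is 1.38 Å long (bond order 0.52), H8-C8 is 1.40 Å long (0.41).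

From the point at 52% of that stretch the energy has 24.4 kcal/mol yet to fall to the minimum at the product end of the path. In the calculation the step has a reaction energy of -21.9 kcal/mol at B3LYP-D3(BJ)/def2-SVP in the gas phase, in electronic energy, between the minima at the two ends of the path.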